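Bonds to make and break in `CCCC(CCC)[S@@H+:9][SiH2-:5]>>CCCC(CCC)[S:9][SiH3:5]`: Si5-H9 to make, S9-H9 to break. As drawn, from left to right, this step is a shift of a hydrogen from sulfur to silicon in the Lewis adduct of a silylene with a single thiol molecule, the second half of the insertion into the S-H bond, computed in the gas phase. In the reactant, S9 has three bonds: to H9, to Si5 and to a carbon that carries two propyl chains. S9 bears a formal positive charge. Si5 bears a formal negative charge, and beside S9 it holds two hydrogens that carry no label. These two formal charges sit on neighbouring atoms and cancel, so the reactant has no net charge. In the product, both S9 and Si5 are drawn neutral. S9 has two bonds, one to the carbon with the propyl chains and one to Si5. Si5 has four bonds, three of them to hydrogen, the former H9 among them. As its zero a barrier has the reactant at its lowest located minimum; the geometries are those optimised in the gas phase, and a solvent model enters by single-point energies on them; barriers are told in electronic energy, at B3LYP-D3(BJ)/def2-SVP. From the gas phase to a conductor-like polarizable continuum model of toluene this step's barrier goes from 15.7 kcal/mol to 18.1 kcal/mol; the shift with the change of medium is +2.4 kcal/mol. Looking at all 141 counted steps of this class, the barrier shifts by a median of +2.0 kcal/mol, in eight of ten steps by +1.5 kcal/mol to +2.4 kcal/mol; this step is one of the counted; it lies at the upper edge of that span. With a further step of the class in view, its barrier in the gas phase plus 2.0 kcal/mol stands for the one in the conductor-like model of toluene; the margin on that is 0.5 kcal/mol, the farthest that the span runs from its median; the margin tells how well the one medium's barrier can stand in for the other's, nothing on the continuum model's accuracy. With this step's own numbers the rule reads 15.7 kcal/mol plus 2.0 kcal/mol, or 17.7 kcal/mol; the barrier computed in the conductor-like model of toluene is 18.1 kcal/mol, so that 0.4 kcal/mol lies between the two, inside the margin; with nothing added the gap would be 2.4 kcal/mol.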